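Which bonds change when methanol meets this imine, and how high is the barrier of that step?

Start with the groups that sit on the reacting atoms, and read them off the reaction as drawn: `[CH3:1][OH:9].C/[N:8]=[CH:3]/CC1CCCC1>>[CH2:1]=[O:9].C[NH:8][CH2:3]CC1CCCC1`. As drawn, from left to right, this step is an uncatalysed transfer of two hydrogens from an alcohol to an imine.

The alcohol is methanol, `[CH3:1][OH:9]`. Its carbon, C1, carries three hydrogens, and H1 is one of them. C1 is joined to the oxygen O9, and O9 carries the hydrogen H9. The imine is `C/[N:8]=[CH:3]/CC1CCCC1`, with its carbon-nitrogen double bond between C3 and N8. N8 bears a methyl group. C3 bears one hydrogen and a methylene group. That methylene group is joined to a cyclopentane ring, five carbons in all. Both molecules are neutral, and no atom carries a formal charge as drawn.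

Now the changes. C1 and O9 belong to one molecule, C3 and N8 to the other, so the alcohol gives up two hydrogens and the imine takes them up. One hydrogen passes from carbon to carbon: H1-C1 breaks and H1-C3 forms. The other passes from oxygen to nitrogen: O9-H9 breaks and H9-N8 forms. Two further bonds change their order in the same step: C1-O9 rises to a double bond, and C3-N8 drops to a single bond. The methyl group on N8, the methylene group on C3 and the ring keep all their own bonds.

The products are formaldehyde, `[CH2:1]=[O:9]`, and the secondary amine `C[NH:8][CH2:3]CC1CCCC1`. In the amine, N8 now bears the former H9, and C3 is a methylene carbon bearing the former H1.

Counted from the separated molecules; in this class two molecules meet at the saddle point; all at B3LYP-D3(BJ)/def2-SVP in the gas phase, the geometries and harmonic frequencies too. Vibrations keep half a quantum each even at absolute zero: the zero-point energy; its change on the way to the saddle point goes into the barrier. This reaction's barrier: 19.1 kcal/mol in electronic energy, 18.0 kcal/mol with zero-point energy; the correction is -1.1 kcal/mol. Over 76 counted reactions of the class: a median of -1.3 kcal/mol, -2.0 kcal/mol to -0.7 kcal/mol for four in five. A margin of 0.7 kcal/mol around the electronic barrier less 1.3 kcal/mol took in at least four in five of these reactions: keep it for a further reaction. What the median correction gives here, 17.8 kcal/mol, misses the computed 18.0 kcal/mol by 0.2 kcal/mol: inside the margin. On the same geometries the more reliable ωB97M-V/def2-TZVP gives this step an electronic barrier of 29.9 kcal/mol.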